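Start with me at the reactant end of the path, before any bond has started to change. Look at the step as drawn, left side and right side: `COC(=O)C[C:9](CC(=O)OC)=[O+:5][O-:3].[OH2:1]>>COC(=O)C[C:9](CC(=O)OC)([O:5][OH:3])[OH:1]`. As drawn, from left to right, this step is a gas-phase addition of the O-H bond of a single water or alcohol molecule across a carbonyl oxide.

What do you have on the left? Two molecules. One is the carbonyl oxide `COC(=O)C[C:9](CC(=O)OC)=[O+:5][O-:3]`, the other a single water molecule, `O`. Take the carbonyl oxide atom by atom. C9 is its central carbon. It carries a double bond to O5, and O5 carries a single bond to O3. O5 bears the formal positive charge, and O3, a terminal oxygen bonded to O5 alone, bears the formal negative charge.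

What else sits on C9? Two identical arms, each a methylene group joined to a methyl ester group. C9 carries no hydrogen. The methylene carbons stand right next to C9, and each ester carbon stands one atom further out.

And the water? O1 bears two hydrogens. One of them, H1, takes part in the step; the other stays on O1 as drawn.

Which bonds have to change? Read them off the two sides. C9-O1 forms: the water oxygen joins the central carbon. O3-H1 forms: the terminal oxygen takes up a hydrogen. O1-H1 breaks: the water oxygen gives up that same hydrogen. That makes two bonds forming and one breaking, and the three involve C9, O1, O3 and H1. Then look at C9-O5: it drops to a single bond. O5 and O3 stay joined on both sides of the arrow.

Where do you arrive? At one molecule, the product `COC(=O)C[C:9]([OH:1])(CC(=O)OC)[O:5][OH:3]`. C9 now has four single bonds: to O1, to O5 and to the two methylene carbons. O1 is a hydroxyl group on C9. O5, O3 and H1 make up a hydroperoxide group on the same carbon. The formal charges are gone, and both arms with their methyl ester groups stand as they stood in the reactant.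

Now go to the saddle point between these two ends. How high does it lie, and how far have the three bonds come there?

A bond's progress is the share made of its change in Wiberg bond order from end to end of the path; the energies, electronic, in the gas phase, at B3LYP-D3(BJ)/def2-SVP, count from the complex of the two partners. 10.0 kcal/mol is the barrier, -31.4 kcal/mol the reaction energy. The saddle point in numbers: C9-O1 2.02 Å (bond order 0.34), O3-H1 1.40 Å (bond order 0.32) and O1-H1 1.11 Å (bond order 0.57). There the three forming and breaking bonds have come 31% of their way on the mean; in its class, 79 steps computed alike, the median is 27% and eight of ten lie between 20% and 32%: this step lies at the upper edge of that span, within a point of its end. Halved at the median of their reaction energies, -31.0 kcal/mol, these steps show a median of 23% at the saddle points of the more downhill half and of 29% in the other half: in this class the bonds have come less far at the saddle points of the more downhill steps; this step is of the more downhill half. Three classes computed alike, in the order of their median reaction energies, each with that median and with the median of how far the bonds have come at its saddle points: 3,936 steps of the kind a Diels-Alder reaction: -35.1 kcal/mol, 35%; this step's own class, 79 steps: -31.0 kcal/mol, 27%; 72 steps of the kind a [3,3]-sigmatropic shift of an allylic azide (Winstein rearrangement): +3.5 kcal/mol, 52%. A next step of this step's class has 7 points to allow for around the class's median: eight of ten or more of its steps keep within that; less far the more downhill that next step is.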